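`CO/C=[C:3](\[NH2+:9]OC)[O-:2].[OH2:4]`

Start at C3, the carbon that holds the reacting groups. On one side it carries O2, an oxygen with a formal negative charge and no hydrogen. On the other side it carries N9, a nitrogen with a formal positive charge, bearing a methoxy group and two hydrogens, one of them H9. Its third neighbour is a carbon joined to it by a double bond, and that carbon bears a second methoxy group. The partner is a single water molecule, with O4 as its oxygen and H4 as one of its hydrogens.

The step as drawn is `CO/C=[C:3](\[NH2+:9]OC)[O-:2].[OH2:4]>>CO/C=[C:3](\[NH:9]OC)[OH:2].[OH2:4]`. As drawn, from left to right, this step is a proton transfer step of an addition of a nitrogen nucleophile to a heterocumulene (the proton moves in the zwitterion over one relay molecule).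

N9 hands H9 to O4, and O4 hands H4 to O2. Two bonds form, H9-O4 and O2-H4, and two break, H9-N9 and O4-H4. The water that comes out has H9 in place of H4, and the organic molecule that comes out carries a hydroxyl group on C3 and no formal charges. The carbon-carbon double bond and both methoxy groups are drawn alike on both sides. What I want to know is where the transition state stands on the way, how high it is, and how the moves of the two hydrogens are timed.

Throughout, energies are given in electronic energy at B3LYP-D3(BJ)/ma-def2-SVP (with p functions on hydrogen) in a conductor-like polarizable continuum model of water and a barrier is counted from the complex of the two partners, unless something else is named; the geometries were optimised in that medium too. As for how far a bond has come, the charges are IAO charges and the bond orders are of Wiberg's kind, in the IAO basis.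

The atoms to watch on the path are H9 and H4, each with an old partner and a new one. 25% of the way along the stretch of the path in which the bonds change, the electronic energy at B3LYP-D3(BJ)/ma-def2-SVP (with p functions on hydrogen) in a conductor-like polarizable continuum model of water lies 3.4 kcal/mol above the complex of the two partners; H9-O4 measures 1.56 Å (bond order 0.18), O2-H4 measures 1.47 Å (0.22), H9-N9 measures 1.07 Å (0.69), O4-H4 measures 1.03 Å (0.65).

Where does the transition state lie? The transition state comes at 42% of the stretch of the path in which the bonds change. Judged by how far the bond changes have come at the transition state, 42% on average (under 40% early, over 60% late), the transition state is central; the per cent of the stretch says where it lies on the way, which is another measure. The climb to the transition state comes out as a barrier of 7.6 kcal/mol at B3LYP-D3(BJ)/ma-def2-SVP (with p functions on hydrogen) in a conductor-like polarizable continuum model of water, in electronic energy, above the complex of the two partners. Beside it stands a barrier of 8.8 kcal/mol at ωB97M-V/def2-TZVP//B3LYP-D3(BJ)/ma-def2-SVP (with p functions on hydrogen) in a conductor-like polarizable continuum model of water, in electronic energy, above the complex of the two partners.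

Which of the two breaking bonds has come further there, H9-N9 or O4-H4? O4-H4 is further along than H9-N9 at the transition state. And how do the two bonds at H9 compare there? H9-O4 and H9-N9 are about equally far along at the transition state.

On H9 and on H4, do the bonds change together or one after the other? Along the path H9-O4 and H9-N9 change together, and along the path O2-H4 and O4-H4 change together.

Now turn to N9 and H9, then to O4 and H4, the pairs that part in this step. 99% of the way along the stretch of the path in which the bonds change, the electronic energy at B3LYP-D3(BJ)/ma-def2-SVP (with p functions on hydrogen) in a conductor-like polarizable continuum model of water lies 7.4 kcal/mol below the complex of the two partners; H9-O4 measures 0.99 Å (bond order 0.74), O2-H4 measures 0.99 Å (0.73), H9-N9 measures 1.78 Å (0.13), O4-H4 measures 1.71 Å (0.13). The step as a whole comes out at a reaction energy of -8.6 kcal/mol at B3LYP-D3(BJ)/ma-def2-SVP (with p functions on hydrogen) in a conductor-like polarizable continuum model of water, in electronic energy, between the minima at the two ends of the path.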